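`C[C@@:6]12C[C@@H](C(=O)C(F)(F)F)[C@@H:4]([N:7]=[N:2]1)[N:1]=[N:9]2`

Two bonds have to break, C6-N9 and N1-C4, and no bond forms between atoms that were unconnected. Is that all that changes? It is not: C6-N2 rises to a double bond, C4-N7 rises to a double bond, N7-N2 drops to a single bond, and N9-N1 rises to a triple bond. The reactant `C[C@:6]12C[C@@H](C(=O)C(F)(F)F)[C@H:4]([N:1]=[N:9]1)[N:7]=[N:2]2` has C4 and C6 as its bridgeheads, joined by three bridges: N7 and N2, N1 and N9, and two carbons, the one beside C4 carrying the trifluoroacetyl group. What remains is the ring of six atoms in `CC1=NN=C[C@H](C(=O)C(F)(F)F)C1`, while N1 and N9 leave as `N#N`. As drawn, from left to right, this step is a retro-Diels-Alder loss of dinitrogen from the bicyclic adduct of an azine and an alkene.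

The drawing tells which atoms part company, and it carries no energy. What has to be known next is where any energy comes from. The structures of the saddle point and of the minima on both sides were optimised at B3LYP-D3(BJ)/def2-SVP in the gas phase, and every other level named here is a single point on those geometries. A careful reader also asks what each energy refers to: what follows is electronic energy at B3LYP-D3(BJ)/def2-SVP in the gas phase wherever nothing else is named, with each barrier counted from the reactant at its lowest located minimum. Two questions are open for this one saddle point. What does going to another level do to the barrier? And how high is the barrier at each level, written down by itself?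

Take the other levels one at a time, in the order their names suggest. Set against B3LYP-D3(BJ)/def2-SVP, B3LYP/6-31G(d)//B3LYP-D3(BJ)/def2-SVP moves the barrier, counted from the reactant at its lowest located minimum, by 0.5 kcal/mol, which counts as about the same, both in electronic energy in the gas phase. What happens when that basis set stays and the name in front of it is exchanged? Set against B3LYP-D3(BJ)/def2-SVP, M06-2X/6-31G(d)//B3LYP-D3(BJ)/def2-SVP raises the barrier, counted from the reactant at its lowest located minimum, by 2.9 kcal/mol, both in electronic energy in the gas phase. And the remaining level, where both names differ? Set against B3LYP-D3(BJ)/def2-SVP, ωB97X-D/6-311+G(d,p)//B3LYP-D3(BJ)/def2-SVP raises the barrier, counted from the reactant at its lowest located minimum, by 3.2 kcal/mol, both in electronic energy in the gas phase.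

A shift is a difference, and a difference leaves the height itself open. How high is the barrier at the geometry's own level? The calculation finds a barrier in electronic energy above the reactant at its lowest located minimum at B3LYP-D3(BJ)/def2-SVP in the gas phase that comes to 9.7 kcal/mol. Next in the same order stands a barrier in electronic energy above the reactant at its lowest located minimum at B3LYP/6-31G(d)//B3LYP-D3(BJ)/def2-SVP in the gas phase that comes to 9.1 kcal/mol. Then comes a barrier in electronic energy above the reactant at its lowest located minimum at M06-2X/6-31G(d)//B3LYP-D3(BJ)/def2-SVP in the gas phase that comes to 12.6 kcal/mol. The order closes with a barrier in electronic energy above the reactant at its lowest located minimum at ωB97X-D/6-311+G(d,p)//B3LYP-D3(BJ)/def2-SVP in the gas phase that comes to 12.9 kcal/mol.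

One question is left: what separates the two sides of the step once both product molecules stand apart? Beginning again at the geometry's own level, the step comes with a -34.0 kcal/mol reaction energy in electronic energy between the separate, relaxed molecules of the two sides at B3LYP-D3(BJ)/def2-SVP in the gas phase. Next stands a -36.8 kcal/mol reaction energy in electronic energy between the separate, relaxed molecules of the two sides at B3LYP/6-31G(d)//B3LYP-D3(BJ)/def2-SVP in the gas phase. Then the calculation has a -33.2 kcal/mol reaction energy in electronic energy between the separate, relaxed molecules of the two sides at M06-2X/6-31G(d)//B3LYP-D3(BJ)/def2-SVP in the gas phase. The order closes with a -36.0 kcal/mol reaction energy in electronic energy between the separate, relaxed molecules of the two sides at ωB97X-D/6-311+G(d,p)//B3LYP-D3(BJ)/def2-SVP in the gas phase.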